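The question asks for the barrier of each of the two orientations of the cycloaddition between the diene `C/C=C/C=C/C#N` and the alkyne `CC#CC#N`, and for a description of the two transition states.

Start with the drawn structures. In `C/[CH:5]=[CH:3]/[CH:4]=[CH:6]/C#N` the carbon chain runs C5, C3, C4, C6, with double bonds at C5-C3 and C4-C6; a methyl group sits on C5 and a cyano group sits on C6. In `C[C:1]#[C:8]C#N` a triple bond joins C1 and C8; a methyl group sits on C1 and a cyano group sits on C8. Each end of the diene can bond to either alkyne carbon, which gives two orientations.

Path 1 is `C/[CH:5]=[CH:3]/[CH:4]=[CH:6]/C#N.C[C:1]#[C:8]C#N>>C[C@H:5]1[CH:3]=[CH:4][C@@H:6](C#N)[C:8](C#N)=[C:1]1C`. Here C5-C1 and C6-C8 form: the two methyl-bearing carbons are joined, and so are the two cyano-bearing carbons. Path 2 is `C/[CH:5]=[CH:3]/[CH:4]=[CH:6]/C#N.C[C:1]#[C:8]C#N>>C[C@H:5]1[CH:3]=[CH:4][C@@H:6](C#N)[C:1](C)=[C:8]1C#N`. Here C5-C8 and C6-C1 form: each new bond joins a methyl-bearing carbon to a cyano-bearing one. On either path two bonds form, C3-C4 gains double-bond character, C1-C8 drops from a triple to a double bond, and C5-C3 and C4-C6 drop to a single bond. The reacting atoms form a ring of six atoms at each transition state. Each product is a ring of six carbons. In `C[C:1]1=[C:8](C#N)[C@H:6](C#N)[CH:4]=[CH:3][C@@H:5]1C` the ring carbons C6 and C8 are bonded to each other and each bears a cyano group. In `C[C:1]1=[C:8](C#N)[C@@H:5](C)[CH:3]=[CH:4][C@H:6]1C#N` C1 stands between C6 and C8.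

The forecaster mistook the methyl end C5, which is the electrophilic end of the diene, for the nucleophilic end. It reasoned, also mistakenly, that the cyano group would make C6 the electron-poor end, whereas that group makes the far end, C5, the electron-poor one. It reasoned that the cyano group on C8 would make C1 the electrophilic carbon of the alkyne. The forecaster argued that the nucleophilic end should reach the electrophilic carbon first, and, from its mistaken view of the diene, that this pairing would be C5 with C1. Path 2 was thought to reverse both matchings. The forecaster expected that path 1 would have the lower barrier, and it guessed a figure for the gap.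

Now the barriers. The setting, unless another is named: electronic energy, ωB97M-V/def2-TZVP//B3LYP-D3(BJ)/def2-SVP, the gas phase, with a barrier measured from the separated molecules. The blind forecast that path 1 would have the lower barrier does not hold: the barrier in electronic energy above the separated molecules at ωB97M-V/def2-TZVP//B3LYP-D3(BJ)/def2-SVP in the gas phase on path 1, 27.9 kcal/mol, is higher than that on path 2, 22.9 kcal/mol. As for the size of the gap, the blind forecast of 2.0 kcal/mol for the gap by which path 1 would lie below the other, both barriers taken in electronic energy above the separated molecules at ωB97M-V/def2-TZVP//B3LYP-D3(BJ)/def2-SVP in the gas phase, came out 7.0 kcal/mol too large. The barrier in electronic energy above the separated molecules at ωB97M-V/def2-TZVP//B3LYP-D3(BJ)/def2-SVP in the gas phase of path 2 lies 5.0 kcal/mol below that of path 1, and path 2 is favoured over path 1, of the paths computed.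

What do the two transition states look like? The charges are IAO charges and the bond orders are of Wiberg's kind, in the IAO basis, at B3LYP-D3(BJ)/def2-SVP. The new bonds come next. C5-C1 has made 35% of its change in bond order at the transition state of path 1, and C6-C8 has made 23% of its change in bond order. In the other orientation, C5-C8 has made 26% of its change in bond order at the transition state of path 2, and C6-C1 has made 35% of its change in bond order. The transition state is early in both paths.

The charges on the reacting carbons can then be set side by side, beginning with the ends of the diene. At C5, the charge on C5 at the transition state of path 2, -0.05 e, is more positive than that at the transition state of path 1, -0.08 e. At C6, the charge on C6 at the transition state of path 1, -0.16 e, and that at the transition state of path 2, -0.18 e, are about the same. On the alkyne side, path 1 shows C1 with a charge of 0.02 e at the transition state of path 1 and C8 with a charge of -0.10 e. Path 2 shows C8 with a charge of -0.13 e at the transition state of path 2 and C1 with a charge of 0.05 e.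

That leaves the two products. For these, the reaction energy in electronic energy between the separate, relaxed molecules of the two sides at ωB97M-V/def2-TZVP//B3LYP-D3(BJ)/def2-SVP in the gas phase on path 2, -56.6 kcal/mol, is lower than that on path 1, -54.7 kcal/mol. Last come the barriers once more, now at the level used for the geometries: the barrier in electronic energy above the separated molecules at B3LYP-D3(BJ)/def2-SVP in the gas phase on path 1, 21.9 kcal/mol, is higher than that on path 2, 17.5 kcal/mol.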